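The bonds that have to be made and broken can be read from this scheme: `CC(=O)/[CH:4]=[N+:9](\C)[CH2-:8].FC(F)(F)[CH:2]=[CH2:6]>>CC(=O)[C@@H:4]1[N:9](C)[CH2:8][C@H:2](C(F)(F)F)[CH2:6]1`. C4-C6 forms and C8-C2 forms, and each of these new bonds joins carbon to carbon. The double bond C6-C2 of the alkene drops to a single bond, while its two carbons stay joined. C8-N9 is drawn as a single bond on both sides of the arrow. As drawn, from left to right, this step is a 1,3-dipolar cycloaddition of an azomethine ylide to an alkene.

Now to what each reactant carries. The ylide is `[CH2-:8]/[N+:9](C)=[CH:4]/C(C)=O`, a three-atom unit running from C4 through N9 to C8. N9 stands in the middle, with a methyl group and the formal positive charge, and it is drawn with a double bond to C4. C8 is a methylene end: it has two hydrogens and the formal negative charge. C4 has one hydrogen and an acetyl group, attached through the ketone carbon, so the carbonyl stands right next to this reacting carbon.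

The alkene is `[CH2:6]=[CH:2]C(F)(F)F`. C6 is its terminal methylene carbon, with two hydrogens. C2 has one hydrogen and the trifluoromethyl group.

The labels tell us how the two molecules are joined up. The acetyl-bearing C4 bonds to the methylene carbon C6 of the alkene. The methylene end C8 of the ylide bonds to C2, the carbon with the trifluoromethyl group.

That gives the product `CC(=O)[C@H:4]1[CH2:6][C@@H:2](C(F)(F)F)[CH2:8][N:9]1C`, a pyrrolidine with a five-membered ring of one nitrogen and four carbons. Going round the ring, the atoms are N9, C8, C2, C6 and C4, then back to N9. The methyl group stays on N9, now a neutral amine nitrogen with three single bonds, and the drawn charges are gone. The acetyl group stays on C4, next to N9, and the trifluoromethyl group stays on C2. C8 and C6 are the two ring methylene carbons, and C6 stands between the two substituted ring carbons. C4 and C2 are both stereocentres, each drawn with a defined configuration. The transition state in the calculation is endo, with the acetyl carbonyl group s-cis to the C4-N9 double bond.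

At B3LYP-D3(BJ)/def2-SVP in the gas phase: electronic energies, counted from the complex of the two partners; a bond's progress is the share made of its change in Wiberg bond order between the path's two ends. 3.3 kcal/mol is the barrier, -43.4 kcal/mol the reaction energy. At the saddle point C4-C6 measures 2.39 Å (bond order 0.28) and C8-C2 measures 2.38 Å (bond order 0.27). The 258 steps of its class, computed alike, have a median of 27% for how far the two forming bonds have come at the saddle point, and eight of ten lie between 20% and 30%; here it is 26% on the mean: this step lies inside that span. Cut in two at their median reaction energy, -43.0 kcal/mol, these steps stand so: the more downhill half has its saddle points at a median of 26%, the other half at 27%: within a point of each other: in this class the two halves do not part; this step is of the more downhill half. The 87 classes computed alike, cut in three by their median reaction energies: in the most downhill third (-107.9 kcal/mol to -31.5 kcal/mol) the classes' saddle points lie at a median of 27%, in the middle third at 39%, in the third at the uphill end (-9.5 kcal/mol to +39.7 kcal/mol) at 51%; this step's class, at -43.0 kcal/mol, is of the first third; for related steps textbooks know this direction, the more downhill the earlier the saddle point, as the Hammond postulate. On a next step of this step's class allow for 7 points to either side of the class's median: eight of ten or more of its steps lie within that. For steps of this kind the more reliable ωB97M-V/def2-TZVP puts the reaction energy about 9 kcal/mol lower than B3LYP-D3(BJ)/def2-SVP does, which would make it about -52 kcal/mol for this step. At ωB97M-V/def2-TZVP the median reaction energy for this step's class would be about -52 kcal/mol in place of -43.0 kcal/mol.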